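The reacting atoms of these two molecules carry a methyl group, a cyclopropyl group and two hydrogens between them, as the drawing has it: `C[C:9](=[O:5])[CH:10]=[C:8]=[O:6].C1CC1[C:7]#[CH:4]>>C[c:9]1[o:5][cH:4][c:7](C2CC2)[c:8](=[O:6])[cH:10]1`.

The step drawn here, read from left to right, is a [4+2] cycloaddition of an alpha-oxoketene with an alkyne to a 4H-pyran-4-one.

The first molecule, `C[C:9](=[O:5])[CH:10]=[C:8]=[O:6]`, is acetylketene. C9 is its ketone carbon, carrying the methyl group and a double bond to O5. C10 carries one hydrogen, a single bond to C9 and a double bond to C8. C8 is the ketene carbon, with its own double bond to O6. The chain O5, C9, C10, C8 is the four-atom part of the reaction.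

The second molecule, `[CH:4]#[C:7]C1CC1`, is cyclopropylacetylene, an alkyne with a hydrogen at one end. That hydrogen sits on C4, the cyclopropyl group sits on C7, and a triple bond joins the two carbons. These two atoms are the alkyne's whole share of the new ring.

Two bonds form. O5-C4 joins the ketone oxygen to the hydrogen-bearing end of the alkyne, and C8-C7 joins the ketene carbon to the alkyne carbon that carries the cyclopropyl group. No bond breaks. Along the chain, O5-C9 drops to a single bond, C9-C10 rises to a double bond, and C10-C8 drops to a single bond. C4-C7, a triple bond in the alkyne, is a double bond as drawn in the product.

The product, `C[c:9]1[cH:10][c:8](=[O:6])[c:7](C2CC2)[cH:4][o:5]1`, has a new six-membered ring with O5 as its one oxygen. C8 is now a ring ketone carbon bearing O6, with the cyclopropyl group on the neighbouring C7, and C4 bears its hydrogen beside O5.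

Both barriers count from the separated molecules, at B3LYP-D3(BJ)/def2-SVP, with geometries and harmonic frequencies of that level, as ideal gases at 298.15 K and 1 atm each; in this class two molecules meet at the saddle point.

Added here are the changes in zero-point energy and thermal enthalpy and the entropy term, which is minus the temperature times the change in entropy.

In electronic energy 16.3 kcal/mol, in free energy 28.7 kcal/mol: this reaction's correction comes to +12.4 kcal/mol.

Two molecules become one unit at the saddle point, so free motion turns into vibration: the entropy term alone comes to +11.6 kcal/mol.

Four in five of 239 counted reactions of the class show a correction from +11.4 kcal/mol to +13.9 kcal/mol, median +12.7 kcal/mol; here it lies inside that range.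

For a further reaction of the class: its electronic barrier plus 12.7 kcal/mol, margin 1.3 kcal/mol: enough in at least four of five counted reactions.

16.3 kcal/mol plus 12.7 kcal/mol makes 29.0 kcal/mol; computed: 28.7 kcal/mol; the gap, 0.3 kcal/mol, lies inside the margin. With the geometries unchanged, a better level, ωB97M-V/def2-TZVP, gives this step an electronic barrier of 24.7 kcal/mol.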